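The forecaster thought of the substituents on seeing this step: `N#CC[N:2]=[N+:5]=[N-:9].c1coc([C:6]#[CH:8])c1>>N#CC[n:2]1[n:5][n:9][c:6](-c2ccco2)[cH:8]1`.

The step drawn here, read from left to right, is a 1,3-dipolar cycloaddition of an azide to an alkyne.

Partner A is `N#CC[N:2]=[N+:5]=[N-:9]`, which bears N2, N5 and N9, and partner B is `[CH:8]#[C:6]c1ccco1`, which bears C6 and C8. In partner A, N2, N5 and N9 stand in a row, with the formal plus charge on N5 and the formal minus charge on N9. N2 is joined to a methylene group that carries the cyano group. In partner B, C6 and C8 share the triple bond, C8 carries a hydrogen and C6 carries the furan ring. The drawing calls for two new bonds, N2-C8 and N9-C6, and the product is a ring built from N2, N5, N9, C6 and C8. The cyano group and the furan ring come through the step untouched.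

The forecaster reasoned that the cyanomethyl group on N2 would pull the empty orbital of the azide down and, mistakenly, that it would make N2 the more electrophilic end, which in an azide is the terminal nitrogen, here N9. It reasoned that the furan ring on C6 would push the filled orbital of the alkyne up and would send charge toward C8. From these premises the forecaster concluded that the strongest orbital pairing should run between C8 and N2. The forecaster expected N2-C8 to be the shorter of the two new bonds at the transition state, and it expected N9-C6 to be the longer. The forecaster judged that the difference should stay moderate, since azides should want to form both bonds together and these substituents should have a small effect. The forecaster reasoned that the barrier would come from the azide having to bend and the alkyne having to distort before bonding paid back. It thought the supposedly matched pairing should bring that barrier down somewhat. It pictured the transition state as central, with the geometry roughly midway between the separated molecules and the product.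

Now to the calculation. Unless something else is named, barriers are counted from the separated molecules and given in electronic energy, in the gas phase, at ωB97M-V/def2-TZVP//B3LYP-D3(BJ)/def2-SVP.

What does it take to bend the two partners into the shape of the saddle point? The electronic distortion energy of partner B at B3LYP-D3(BJ)/def2-SVP in the gas phase, 8.3 kcal/mol, is smaller than that of partner A, 16.6 kcal/mol. Set against that cost stands an electronic interaction energy of -12.0 kcal/mol between the two distorted partners at the transition state at B3LYP-D3(BJ)/def2-SVP in the gas phase. The 16.6 kcal/mol of electronic energy to distort partner A, the 8.3 kcal/mol of electronic energy to distort partner B and the electronic interaction energy of -12.0 kcal/mol between them add up to the barrier of 12.9 kcal/mol in electronic energy above the separated molecules at B3LYP-D3(BJ)/def2-SVP in the gas phase.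

Which solvent to pick is the next thing a synthetic chemist asks. The barrier, counted from the separated molecules, rises by 1.5 kcal/mol on the way from the gas phase into a conductor-like polarizable continuum model of acetonitrile, at B3LYP-D3(BJ)/def2-SVP, in electronic energy. Switching the model, the barrier, counted from the separated molecules, moves by 0.3 kcal/mol on the way from the gas phase into the SMD (solvation model based on density) continuum model of acetonitrile, at B3LYP-D3(BJ)/def2-SVP, in electronic energy: the two values count as about the same.

Then the method, with the geometry left alone. With the saddle point and the minima on both sides kept as optimised at B3LYP-D3(BJ)/def2-SVP, the barrier in electronic energy above the separated molecules in the gas phase comes to 12.9 kcal/mol at B3LYP-D3(BJ)/def2-SVP, 12.8 kcal/mol at PBE0-D3(BJ)/def2-SVP, 16.9 kcal/mol at ωB97X-D/def2-SVP, 20.9 kcal/mol at ωB97X-D/def2-TZVP and 18.7 kcal/mol at ωB97M-V/def2-TZVP. The blind forecast of 23.0 kcal/mol for the barrier in electronic energy above the separated molecules at ωB97M-V/def2-TZVP//B3LYP-D3(BJ)/def2-SVP in the gas phase was 4.3 kcal/mol too high.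

Turning to the geometry of the saddle point, the optimised structure has N2-C8 at 2.17 Å at the transition state. The forecast of 2.15 Å for N2-C8 was 0.02 Å too short, which counts as a hit. The other new bond comes in with N9-C6 at 2.25 Å. The forecast of 2.32 Å for N9-C6 was 0.07 Å too long, which counts as a hit. For scale, the finished ring has N2-C8 at 1.36 Å at the product end of the path and N9-C6 at 1.37 Å.

How far along is each bond at that point? The charges are IAO charges and the bond orders are of Wiberg's kind, in the IAO basis, at B3LYP-D3(BJ)/def2-SVP. The calculation has an N2-C8 bond order of 0.28 at the transition state and an N9-C6 bond order of 0.26. Inside the two starting units, the same structure has an N5-N9 bond order of 2.16 and a C8-C6 bond order of 2.45. N2-C8 stands at 22% of its change in bond order, and N9-C6 stands at 20% of its change in bond order. On average the two forming bonds stand at 21% of their change in bond order. The blind forecast that the transition state would be central does not hold: this is an early transition state.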